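What has to be made and what has to be broken in `C[C:7](/[CH:5]=[N:3]/c1ccc(Cl)cc1)=[N+:8]=[N-:2]>>C[c:7]1[cH:5][n:3](-c2ccc(Cl)cc2)[n:2][n:8]1`?

The one bond to be made is N3-N2, between the end nitrogen of the diazo group and the imine nitrogen. Of the bonds already present, none breaks outright: N3-C5 and C7-N8 drop to single bonds and C5-C7 rises to a double bond.

The step drawn here, read from left to right, is a ring closure of an alpha-diazoimine to a 1,2,3-triazole.

Take the left side of the drawing. C7 carries a methyl group and C5, and it is double-bonded to N8. N8 bears a formal positive charge, and N2, at the open end of the diazo group, bears a formal negative charge. C5 carries one hydrogen and is double-bonded to N3, and N3 carries a para-chlorophenyl group. The open chain N2, N8, C7, C5, N3 has N2 at one end and N3 at the other.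

The right side of the drawing is a five-membered ring of three adjacent nitrogens and two carbons, with no formal charges. The new N3-N2 bond closes that chain. N2 now has two ring neighbours, N8 and N3, and the para-chlorophenyl group stands on a ring nitrogen.

One set of geometries, optimised at B3LYP-D3(BJ)/def2-SVP, serves both levels; the comparison is of electronic energies in the gas phase; reaction energies are differences between the minima at the two ends of the path.

The reaction energy of this step is -20.5 kcal/mol at B3LYP-D3(BJ)/def2-SVP, -25.5 kcal/mol at ωB97M-V/def2-TZVP; the shift is -5.0 kcal/mol.

Among the 38 steps counted for this class, the median shift is -5.1 kcal/mol, with eight of ten between -5.4 kcal/mol and -4.7 kcal/mol; this step, one of those counted, lies inside that span.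

With a further step of this class in hand, the class's rule gives that step's reaction energy at ωB97M-V/def2-TZVP as the one at B3LYP-D3(BJ)/def2-SVP less 5.1 kcal/mol, allowing 0.4 kcal/mol, that span's farthest reach from its median; the margin is on the shift between the two levels alone, not on how accurate either level is.

On this step: -20.5 kcal/mol less 5.1 kcal/mol gives -25.6 kcal/mol; the calculation at ωB97M-V/def2-TZVP has -25.5 kcal/mol, 0.1 kcal/mol away, inside the margin.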